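On the left of `C[O:9][C:2][CH2:7]c1ncco1>>C[O:9]/[CH:2]=[CH:7]/c1ncco1`, a methoxy group sits on C2 through its oxygen O9, and an oxazole ring sits on the neighbouring carbon C7. As drawn, from left to right, this step is a 1,2-shift of hydrogen in a singlet carbene.

The left-hand molecule is a neutral carbene: C2 has two neighbours, O9 and C7, and carries no hydrogen. O9 links C2 to a methyl group. C7 is a methylene carbon, bonded to C2, to the ring, to H7 and to one other hydrogen. The oxazole ring has five atoms: one oxygen, one nitrogen and three carbons. The ring carbon bonded to C7 stands between the ring oxygen and the ring nitrogen, and the remaining two ring carbons each carry one hydrogen. The hydrogen that changes place, H7, starts on the carbon right next to C2.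

Reactant and product are isomers: no atom enters or leaves. H7 leaves C7 for C2: the H7-C7 bond breaks and the H7-C2 bond forms. C7-C2, a single bond as drawn on the left, rises to a double bond. The other hydrogen stays on C7, and the ring stays on C7 as well. No bond of the ring and none of the methyl group is among those that form or break. The product is an enol ether, new in it the H7-C2 bond and the C7-C2 double bond: C2 now bears O9, the former H7 and C7, and C7 bears the ring and one hydrogen.

Gas phase, electronic energies, barriers from the reactant at its lowest located minimum; the geometries come from B3LYP-D3(BJ)/def2-SVP. The barrier of this step: 20.5 kcal/mol at B3LYP-D3(BJ)/def2-SVP; 22.3 kcal/mol at B3LYP-D3(BJ)/def2-TZVP; the move, +1.8 kcal/mol. In its class, 117 steps computed alike, the same change comes to +1.0 kcal/mol in the median and to between +0.3 kcal/mol and +1.8 kcal/mol in eight of ten: this step lies at the upper edge of that span. The barrier at B3LYP-D3(BJ)/def2-SVP with the class's median added came within 0.8 kcal/mol of the barrier at B3LYP-D3(BJ)/def2-TZVP in eight of ten or more of these steps: allow for as much on a next step of the class. For this step the sum is 21.5 kcal/mol and the barrier at B3LYP-D3(BJ)/def2-TZVP 22.3 kcal/mol: 0.8 kcal/mol apart, within the allowance; taken as it is, the barrier at B3LYP-D3(BJ)/def2-SVP misses that at B3LYP-D3(BJ)/def2-TZVP by 1.8 kcal/mol; this step is itself among the 117 steps counted.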